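The forecaster reasoned from a single picture, a four-membered ring of reacting atoms in which a methoxy oxygen would swing from one carbon to the other. The structures themselves say this much. In `C=[C:5](OC)[O:8][CH:3](C)[O:4]C` the carbon C3 carries two oxygens, the methoxy oxygen O4 and the bridging oxygen O8, and O8 ties C3 to C5. The products are `C[CH:3]=[O:8]` and `C=[C:5](OC)[O:4]C`. To get there, C5-O4 forms, C5-O8 breaks and C3-O4 breaks.

What would such a passage cost? The forecaster argued that C5 would accept an incoming oxygen reluctantly, since it judged this carbon a poor electrophile. It reasoned that overlap across so small a ring would be poor, and that the barrier should therefore be high. The forecaster thought that stabilisation of the developing charges would offset part of that cost. For the geometry it expected both partial bonds to O4 to be stretched well beyond ordinary bonds, and it expected the forming C5-O4 contact to be the longer of the two because of the reluctance of C5. The transition state should, in the forecaster's view, sit in the middle of the path.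

What has to be known before anything else? Whether the saddle point is a genuine one and what moves in it. The optimised structure has a single imaginary frequency of 668i cm-1, and the path runs in one stage.

How long is the new contact to C5? The starting point for comparison is the finished bond, with C5-O4 measuring 1.35 Å at the product end of the path. At the saddle point the geometry shows C5-O4 measuring 1.71 Å at the transition state. On this distance, the forecast of 2.15 Å for C5-O4 is 0.44 Å longer than the calculated value.

And the bond that releases O4 from C3? It begins with C3-O4 measuring 1.39 Å at the reactant end of the path, and the saddle point has C3-O4 measuring 1.62 Å at the transition state. The forecast of 2.05 Å for C3-O4 is 0.43 Å longer than the calculated value.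

What of the other breaking bond of the ring? In the optimised geometry, C5-O8 at the transition state, 1.88 Å, is longer than C3-O4, 1.62 Å.

How far has each bond come? Lengths alone do not say, and a convention is needed: charges are IAO charges and bond orders are Wiberg bond orders in the IAO basis, at B3LYP-D3(BJ)/def2-SVP. By that measure C5-O4 has made 51% of its change in bond order at the transition state, while C5-O8 has made 64% of its change in bond order. For the remaining bond, C3-O4 has made 37% of its change in bond order. Next, on average the three forming and breaking bonds stand at 51% of their change in bond order. As to where the saddle point lies along the path, the blind forecast that the transition state would be central holds: the transition state is central.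

How high is it? An energy needs its terms fixed beforehand: barriers are counted from the minimum at the reactant end of the path; unless something else is named they are given in electronic energy, in the gas phase, at ωB97M-V/def2-TZVP//B3LYP-D3(BJ)/def2-SVP. Between the two ends the calculation finds a reaction energy in electronic energy between the minima at the two ends of the path at ωB97M-V/def2-TZVP//B3LYP-D3(BJ)/def2-SVP in the gas phase that comes to 6.6 kcal/mol. Does the choice of functional matter for the climb? One functional yields a 73.2 kcal/mol barrier in electronic energy above the minimum at the reactant end of the path at M06-2X/def2-TZVP//B3LYP-D3(BJ)/def2-SVP in the gas phase. The reference treatment yields a 69.7 kcal/mol barrier in electronic energy above the minimum at the reactant end of the path at ωB97M-V/def2-TZVP//B3LYP-D3(BJ)/def2-SVP in the gas phase. Against that number, the blind forecast of 38.0 kcal/mol for the barrier in electronic energy above the minimum at the reactant end of the path at ωB97M-V/def2-TZVP//B3LYP-D3(BJ)/def2-SVP in the gas phase lies 31.7 kcal/mol under the calculated value.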